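The ring of atoms in which the bonds change has five members at the saddle point of `C=CC[N+:8](=[CH2:3])[O-:4].C/[CH:9]=[CH:5]/C=O>>C=CC[N:8]1[CH2:3][C@H:5](C=O)[C@@H:9](C)[O:4]1`. Going round it, the atoms are C3, N8, O4, C9 and C5.

Which of these atoms does each molecule bring? The nitrone `C=CC[N+:8](=[CH2:3])[O-:4]` brings three. Its nitrogen N8 carries a positive formal charge, an allyl group and a double bond to the methylene carbon C3, and its oxygen O4 carries a negative formal charge. The aldehyde `C/[CH:9]=[CH:5]/C=O` brings the other two, the alkene carbons C5 and C9. C5 carries the aldehyde group, C9 carries the methyl group, and the alkene is drawn trans.

Which ends meet? C3 joins C5 and O4 joins C9, so the methylene carbon becomes bonded to the carbon bearing the aldehyde group, and the oxygen to the carbon bearing the methyl group. Two bonds form in this step, C3-C5 and O4-C9. C3-N8 drops to a single bond, and C5-C9 drops to a single bond as well.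

What stands at the end of the step? The product `C=CC[N:8]1[CH2:3][C@H:5](C=O)[C@@H:9](C)[O:4]1` is an isoxazolidine, a ring of five atoms in which nitrogen and oxygen are neighbours, and it bears no formal charges. N8 holds three single bonds, to C3, to O4 and to the allyl group, whose own alkene is untouched. O4 is bonded to N8 and C9. The aldehyde group remains on C5 and the methyl group on C9, and both of these carbons are stereocentres as drawn.

What shape does the saddle point have? The optimised transition state is exo, with the aldehyde's carbonyl group s-trans to the reacting C5-C9 double bond.

Each number in a solvent rests on single points at the gas-phase geometries, in electronic energy at B3LYP-D3(BJ)/def2-SVP, and is set against the gas phase; the barrier is counted from the complex of the two partners; up to 0.5 kcal/mol counts as about the same.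

This step has a barrier of 14.8 kcal/mol in the gas phase.

With the conductor-like model, acetonitrile lowers the barrier by 1.1 kcal/mol; toluene lowers it by 0.6 kcal/mol.

With SMD, acetonitrile lowers the barrier by 1.6 kcal/mol; toluene lowers it by 0.9 kcal/mol.

The conductor-like model and SMD lie within 0.5 kcal/mol of each other in the barrier, for each solvent.

By charge is meant the IAO charge.

The labelled atoms are C3, N8 and O4 of the nitrone and C5 and C9 of the alkene; at them C3-C5 and O4-C9 form, and C3-N8 and C5-C9 drop to a single bond.

At the transition state the labelled atoms bear 0.32 e less charge, signs aside, than at the reactant end of the path.

Take 100 steps computed alike whose labelled atoms bear over 0.10 e less charge, signs aside, at the transition state: acetonitrile in the conductor-like model lowers the barrier in 31 of them, leaves it about the same in 36 and raises it in 33; this step is among the 31 with the lower barrier; in SMD acetonitrile lowers this step's barrier.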